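`COC[C@H:2](C)[C:9](=O)[N:8]=[N+:7]=[N-:1]>>COC[C@H:2](C)[N:8]=[C:9]=O.[N:7]#[N:1]`

`CC[C@@H:2](C)[C:9](=O)[N:8]=[N+:7]=[N-:1]>>CC[C@@H:2](C)[N:8]=[C:9]=O.[N:7]#[N:1]`

The two reactions drawn here belong to one class: read from left to right, each is a Curtius rearrangement.

The methoxymethyl member carries a methoxymethyl group on C2 where the ethyl member carries an ethyl group, and that is the single change between the two structures, apart from the opposite configuration drawn at C2, which does not affect the barriers. Each molecule is an acyl azide. C2 also bears a methyl group and a hydrogen and is joined to the carbonyl carbon C9, and C9 is bonded to N8 of the azide chain N8, N7, N1. In both members, one bond forms and two break in the same step: C2-N8 forms, C2-C9 breaks and N8-N7 breaks. C9-N8 rises to a double bond, and N7-N1 rises to a triple bond. The changed group sits directly on C2, an atom that gains one bond and loses another. No bond inside the group forms or breaks. In the methoxymethyl group, an oxygen stands two bonds from C2 and carries a methyl group, whereas the ethyl group has its terminal methyl carbon at that position. Each member gives an isocyanate, with N8 between C2 and C9 and the carbonyl oxygen on C9, and dinitrogen, made of N7 and N1. The changed group stays on C2 in the isocyanate.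

The barriers are told at B3LYP-D3(BJ)/def2-SVP, in the gas phase, all of them; a gap is called only where it is larger than 1.0 kcal/mol; the two barriers have one kind of zero: the reactant at its lowest located minimum; one set of geometries, from B3LYP-D3(BJ)/def2-SVP, serves both kinds of energy, and the harmonic frequencies come from there too; the zero-point-corrected energy is the electronic energy plus the zero-point energy of the harmonic vibrations.

The methoxymethyl member comes to a barrier of 35.7 kcal/mol in electronic energy, the ethyl member to one of 34.0 kcal/mol; the gap is 1.7 kcal/mol, and the lower barrier is the ethyl member's.

In the zero-point-corrected energy, the methoxymethyl member has a barrier of 32.9 kcal/mol and the ethyl member one of 31.1 kcal/mol, a gap of 1.8 kcal/mol with the ethyl member as the lower.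

The barriers move by -2.8 kcal/mol for the methoxymethyl member and by -2.9 kcal/mol for the ethyl member between electronic energy and the zero-point-corrected energy; the gap between the two, counted as the ethyl member's barrier less the methoxymethyl member's, changes from -1.7 kcal/mol to -1.8 kcal/mol, by 0.1 kcal/mol.

Across 297 counted pairs of 203 reactions in this class, 3.0 kcal/mol is the median size of a barrier's move and 0.1 kcal/mol that of a gap's; eight of ten gaps move by 0.2 kcal/mol or less; of the 146 pairs whose gap is called in electronic energy, the order is kept in the zero-point-corrected energy by 141, turned round by none and too close to call for 5; this pair is one of those counted.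

Turning to a further pair of the class, the gap in electronic energy carries over to the zero-point-corrected energy as it is, within 0.2 kcal/mol in eight cases of ten; the barriers themselves move at least twice as far: 3.0 kcal/mol in the median against 0.1 kcal/mol; these numbers leave aside how near the harmonic treatment comes to the truth.

This pair's gap moves by 0.1 kcal/mol, within the 0.2 kcal/mol that eight of ten keep; the pair's order holds: the ethyl member has the lower barrier in electronic energy and in the zero-point-corrected energy.

How often such an estimate holds was counted on some computed cases of the class; for further cases it may hold less often.

B3LYP-D3(BJ)/def2-SVP puts the electronic barriers too high: on the same geometries ωB97M-V/def2-TZVP gives 27.9 kcal/mol for the methoxymethyl member and 26.1 kcal/mol for the ethyl member.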